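Take this step and ask which bonds have to be made and broken: `CC(=O)[N-:9][N+:1](C)=[CH2:7].c1coc([C:8]#[CH:3])c1>>CC(=O)[N:9]1[N:1](C)[CH2:7][C:8](c2ccco2)=[CH:3]1`. C7-C8 is a new bond, and N9-C3 is a new bond. C7-N1, a double bond on the left, drops to a single bond. C8-C3, a triple bond on the left, stands as a double bond on the right. What do you end up with? A five-membered ring with two neighbouring nitrogens, an acetyl group on one of them, a methyl group on the other, and the furan ring still attached.

As drawn, from left to right, this step is a 1,3-dipolar cycloaddition of an azomethine imine to an alkyne.

So how high is the barrier of this step? And is there one number to quote for this saddle point, or several? Let us fix our terms: unless something else is named, an energy here is an electronic energy at ωB97M-V/def2-TZVP on geometries from B3LYP-D3(BJ)/def2-SVP in the gas phase and a barrier is counted from the separated molecules. On that footing the saddle point stands at a 10.1 kcal/mol barrier above the separated molecules, in electronic energy at ωB97M-V/def2-TZVP//B3LYP-D3(BJ)/def2-SVP in the gas phase. Keep this number in mind.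

Now change the kind of energy, one move at a time, on the same structures. What does zero-point energy do? The calculation has an 11.0 kcal/mol barrier above the separated molecules, in electronic energy with zero-point energy at ωB97M-V/def2-TZVP//B3LYP-D3(BJ)/def2-SVP in the gas phase. And enthalpy? Here you find a 10.7 kcal/mol barrier above the separated molecules, in enthalpy at ωB97M-V/def2-TZVP//B3LYP-D3(BJ)/def2-SVP in the gas phase.

What about free energy? The free energy of activation is the difference in Gibbs free energy between the transition state and the reactants, at a given temperature and standard state. The harmonic treatment gives a 23.7 kcal/mol barrier above the separated molecules, in free energy (harmonic, 1 atm) at ωB97M-V/def2-TZVP//B3LYP-D3(BJ)/def2-SVP in the gas phase. Switch the treatment of the low modes and you have a 24.4 kcal/mol barrier above the separated molecules, in free energy (low modes after Grimme, 1 atm) at ωB97M-V/def2-TZVP//B3LYP-D3(BJ)/def2-SVP in the gas phase. Then there is the standard state. Change it, and the harmonic treatment gives a 21.8 kcal/mol barrier above the separated molecules, in free energy (harmonic, 1 M) at ωB97M-V/def2-TZVP//B3LYP-D3(BJ)/def2-SVP in the gas phase. The low-mode treatment, on that same standard state, gives a 22.5 kcal/mol barrier above the separated molecules, in free energy (low modes after Grimme, 1 M) at ωB97M-V/def2-TZVP//B3LYP-D3(BJ)/def2-SVP in the gas phase.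

Next, keep the geometries and change the level. In the calculation, one set of structures, the saddle point and the minima on both sides as optimised at B3LYP-D3(BJ)/def2-SVP, gives a barrier in electronic energy above the separated molecules in the gas phase of 5.0 kcal/mol at B3LYP-D3(BJ)/def2-SVP, 7.5 kcal/mol at M06-2X/6-31G(d), 10.7 kcal/mol at M06-2X/def2-TZVP, 10.0 kcal/mol at ωB97X-D/6-311+G(d,p) and 10.1 kcal/mol at ωB97M-V/def2-TZVP. How does each level stand against the one that made the geometries? With B3LYP-D3(BJ)/def2-SVP as the reference, M06-2X/6-31G(d)//B3LYP-D3(BJ)/def2-SVP gives a barrier, counted from the separated molecules, that is 2.5 kcal/mol higher, in electronic energy in the gas phase. Next, with B3LYP-D3(BJ)/def2-SVP as the reference, M06-2X/def2-TZVP//B3LYP-D3(BJ)/def2-SVP gives a barrier, counted from the separated molecules, that is 5.7 kcal/mol higher, in electronic energy in the gas phase. And with B3LYP-D3(BJ)/def2-SVP as the reference, ωB97X-D/6-311+G(d,p)//B3LYP-D3(BJ)/def2-SVP gives a barrier, counted from the separated molecules, that is 5.0 kcal/mol higher, in electronic energy in the gas phase.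

Finally, the medium: what happens to the count once a continuum surrounds the molecules? Going from the gas phase to a conductor-like polarizable continuum model of toluene at B3LYP-D3(BJ)/def2-SVP, in electronic energy, raises the barrier, counted from the separated molecules, by 1.7 kcal/mol, and going from the gas phase to the SMD (solvation model based on density) continuum model of toluene at B3LYP-D3(BJ)/def2-SVP, in electronic energy, raises the barrier, counted from the separated molecules, by 1.2 kcal/mol. Then, going from the gas phase to a conductor-like polarizable continuum model of acetonitrile at B3LYP-D3(BJ)/def2-SVP, in electronic energy, raises the barrier, counted from the separated molecules, by 3.1 kcal/mol, and going from the gas phase to the SMD (solvation model based on density) continuum model of acetonitrile at B3LYP-D3(BJ)/def2-SVP, in electronic energy, raises the barrier, counted from the separated molecules, by 2.4 kcal/mol.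

Where does the step lead? The path shows a reaction energy of -61.5 kcal/mol between the minima at the two ends of the path, in electronic energy at B3LYP-D3(BJ)/def2-SVP in the gas phase. The step has a reaction energy of -60.8 kcal/mol between the minima at the two ends of the path, in electronic energy at ωB97M-V/def2-TZVP//B3LYP-D3(BJ)/def2-SVP in the gas phase.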